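`CC(=O)[C:5]#[N+:9][S-:8].CC/[CH:4]=[CH:2]/C=O`

Notes to self: read the drawing first. The acetyl group sits on C5, the ethyl group on C4 and the formyl group on C2, while S8 carries the formal negative charge next to the positive N9: `CC(=O)[C:5]#[N+:9][S-:8].CC/[CH:4]=[CH:2]/C=O>>CC[C@H:4]1[C:5](C(C)=O)=[N:9][S:8][C@@H:2]1C=O`. Two bonds form, C5-C4 and S8-C2, while C4-C2 drops to a single bond and C5-N9 drops to a double bond. The drawn product has a five-membered ring.

As drawn, from left to right, this step is a 1,3-dipolar cycloaddition of a nitrile sulfide to an alkene.

The forecaster expected an ill-matched pairing of two electron-poor partners, with the acetyl group acting on one and the formyl group on the other. That pairing should keep the barrier from being extremely low. The forecaster judged the nitrile sulfide to be a high-energy partner with a weak sulfur-nitrogen linkage, so it should react readily anyway. The ethyl group on C4 was thought to add some resistance at the forming C5-C4 bond. For the overall energy, the forecaster reasoned that two new sigma bonds would replace the alkene pi bond and the fragile pi system of a destabilized partner. That exchange should be strongly downhill. The forecaster expected the weak carbon-sulfur bond to temper the gain somewhat.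

Convention for everything below: unless something else is named, an energy here is an electronic energy at ωB97M-V/def2-TZVP on geometries from B3LYP-D3(BJ)/def2-SVP in the gas phase, and a barrier is counted from the separated molecules. The calculation finds a 4.0 kcal/mol barrier in electronic energy above the separated molecules at ωB97M-V/def2-TZVP//B3LYP-D3(BJ)/def2-SVP in the gas phase. The blind forecast of 12.0 kcal/mol for the barrier in electronic energy above the separated molecules at ωB97M-V/def2-TZVP//B3LYP-D3(BJ)/def2-SVP in the gas phase was 8.0 kcal/mol too high.

Now the kinds of energy, one at a time. With zero-point energy the saddle point has a 5.0 kcal/mol barrier in electronic energy with zero-point energy above the separated molecules at ωB97M-V/def2-TZVP//B3LYP-D3(BJ)/def2-SVP in the gas phase. The enthalpy of activation is the heat content of the saddle point minus that of the separated molecules: electronic energy plus zero-point energy, thermal energy and the pressure-volume term. Enthalpy brings a 4.6 kcal/mol barrier in enthalpy above the separated molecules at ωB97M-V/def2-TZVP//B3LYP-D3(BJ)/def2-SVP in the gas phase. The harmonic free energy brings a 17.7 kcal/mol barrier in free energy (harmonic, 1 atm) above the separated molecules at ωB97M-V/def2-TZVP//B3LYP-D3(BJ)/def2-SVP in the gas phase. As a shift, going from electronic energy to free energy (harmonic, 1 atm) at B3LYP-D3(BJ)/def2-SVP in the gas phase raises the barrier, counted from the separated molecules, by 13.8 kcal/mol. Changing the treatment of the low modes gives an 18.7 kcal/mol barrier in free energy (low modes after Grimme, 1 atm) above the separated molecules at ωB97M-V/def2-TZVP//B3LYP-D3(BJ)/def2-SVP in the gas phase. Changing the standard state as well gives a 16.8 kcal/mol barrier in free energy (low modes after Grimme, 1 M) above the separated molecules at ωB97M-V/def2-TZVP//B3LYP-D3(BJ)/def2-SVP in the gas phase. The harmonic counterpart is a 15.8 kcal/mol barrier in free energy (harmonic, 1 M) above the separated molecules at ωB97M-V/def2-TZVP//B3LYP-D3(BJ)/def2-SVP in the gas phase.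

Last, where the step leads. The path ends with a -47.1 kcal/mol reaction energy in electronic energy between the minima at the two ends of the path at ωB97M-V/def2-TZVP//B3LYP-D3(BJ)/def2-SVP in the gas phase. The geometry level has a -35.9 kcal/mol reaction energy in electronic energy between the minima at the two ends of the path at B3LYP-D3(BJ)/def2-SVP in the gas phase. The separated molecules show a -54.4 kcal/mol reaction energy in electronic energy between the separate, relaxed molecules of the two sides at ωB97M-V/def2-TZVP//B3LYP-D3(BJ)/def2-SVP in the gas phase. The blind forecast of -40.0 kcal/mol for the reaction energy in electronic energy between the separate, relaxed molecules of the two sides at ωB97M-V/def2-TZVP//B3LYP-D3(BJ)/def2-SVP in the gas phase was 14.4 kcal/mol too high.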